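The bonds to be made and broken can be read off the labelled reaction `CCC[C:1]1=[C:3](C(F)(F)F)[CH2:9][O:2][C:8](=O)[CH2:5]1>>CCC[C:1]([C:3](C(F)(F)F)=[CH2:9])=[CH2:5].O=[C:8]=[O:2]`. C5-C8 and C9-O2 break. C5-C1, C3-C9 and O2-C8 each rise to a double bond, and C1-C3 drops to a single bond. All six of these bonds lie in the ring, so no pair of atoms that starts apart ends up joined. The reactant `CCC[C:1]1=[C:3](C(F)(F)F)[CH2:9][O:2][C:8](=O)[CH2:5]1` is a six-membered lactone whose ring runs C1, C3, C9, O2, C8, C5 and back to C1. C1 carries the propyl group and is joined by the ring double bond to C3, which carries the trifluoromethyl group. C9 is a methylene group between C3 and the ring oxygen O2. C8 is the carbonyl carbon of the ester group, bonded to O2, to the exocyclic carbonyl oxygen and to C5, and C5 is another methylene group, bonded to C1. Cutting C5-C8 and C9-O2 divides the ring into two fragments. One holds C8, O2 and the carbonyl oxygen: with C8 double-bonded to both oxygens, this fragment is carbon dioxide `O=[C:8]=[O:2]`. The other holds the four carbons C5, C1, C3 and C9 as an open chain. The link between C1 and C3 is now the single bond at the middle of that chain, with a double bond on either side of it, and C5 and C9 are the methylene ends of the diene `[CH2:5]=[C:1](CCC)[C:3](=[CH2:9])C(F)(F)F`. The propyl group stays on C1 and the trifluoromethyl group stays on C3. None of the three structures carries a formal charge. Each number in a solvent rests on single points at the gas-phase geometries, in electronic energy at B3LYP-D3(BJ)/def2-SVP, and is set against the gas phase; the barrier is counted from the minimum at the reactant end of the path; up to 0.5 kcal/mol counts as about the same. For this loss of carbon dioxide the calculation gives a barrier of 39.2 kcal/mol in the gas phase. Acetonitrile lowers the barrier by 1.5 kcal/mol in the conductor-like model and lowers it by 0.9 kcal/mol in SMD. Toluene lowers the barrier by 0.8 kcal/mol in the conductor-like model and lowers it by 0.2 kcal/mol in SMD: the second counts as about the same as in the gas phase. Acetonitrile leaves the barrier 0.7 kcal/mol below where toluene leaves it, both in the conductor-like model. The charges are IAO charges. The labelled atoms are C1, C3, C9, O2, C8 and C5, the ring atoms of the lactone as drawn, and at them C5-C8 and C9-O2 break, C5-C1, C3-C9 and O2-C8 rise to double bonds, and C1-C3 drops to a single bond. At the transition state the labelled atoms bear 0.23 e more charge, signs aside, than at the reactant end of the path. Of every 100 steps computed alike whose labelled atoms bear over 0.10 e more charge, signs aside, at the transition state, acetonitrile in the conductor-like model lowers the barrier in 73, leaves it about the same in 20 and raises it in 7: this step is one of the 73 with the lower barrier; in SMD acetonitrile lowers this step's barrier.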